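`O=[C:1]=[CH:8]Cl.COC(C[CH:6]=[O:2])OC`

Study notes, one step. On C8 sit a chlorine and a single hydrogen, and C8 is double-bonded to C1, the central carbon of the ketene, which also carries the ketene oxygen. So this partner is chloroketene. In the other partner C6 is an aldehyde carbon: it holds one hydrogen, is double-bonded to O2, and carries a methylene group. That methylene is bonded to a carbon with two methoxy groups, a dimethyl acetal. The acetal carbon and its methoxy groups keep all their bonds on both sides of the arrow. The whole reaction, with labels on the reacting atoms: `O=[C:1]=[CH:8]Cl.COC(C[CH:6]=[O:2])OC>>COC(C[C@@H:6]1[C@H:8](Cl)[C:1](=O)[O:2]1)OC`.

What has to change to get from left to right? The product as drawn holds a four-membered ring, a beta-lactone, and the acetal side chain stays outside it. Walking around the ring gives C6, C8, C1, O2 and back to C6. The ring oxygen is O2, the former aldehyde oxygen. The ketene oxygen stays on C1 and is now the lactone carbonyl oxygen. So C8-C6 forms and C1-O2 forms, which makes two new bonds, and nothing breaks outright. C8-C1 drops to a single bond, and C6-O2 drops to a single bond. The chlorine stays on C8 and the methylene stays on C6, so these two groups end up on neighbouring ring atoms. C6 and C8 are both stereocentres as drawn, each with one hydrogen.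

Each number in a solvent rests on single points at the gas-phase geometries, in electronic energy at B3LYP-D3(BJ)/def2-SVP, and is set against the gas phase; the barrier is counted from the complex of the two partners; up to 0.5 kcal/mol counts as about the same. For this step the calculation gives a barrier of 20.9 kcal/mol in the gas phase. With the conductor-like model, acetonitrile lowers the barrier by 1.6 kcal/mol; toluene lowers it by 0.8 kcal/mol. With SMD, acetonitrile lowers the barrier by 2.5 kcal/mol; toluene lowers it by 1.4 kcal/mol. The two continuum models part most for acetonitrile: SMD gives a barrier 0.9 kcal/mol lower than the conductor-like model. The charges are IAO charges. The labelled atoms are the ketene carbons C1 and C8, the aldehyde carbon C6 and the aldehyde oxygen O2; at them C8-C6 and C1-O2 form, while C8-C1 and C6-O2 each drop to a single bond. The labelled atoms bear about as much charge, whatever its sign, at the transition state as at the reactant end of the path. Of every 100 steps computed alike whose labelled atoms bear about as much charge, signs aside, at the transition state, acetonitrile in the conductor-like model lowers the barrier in 51, leaves it about the same in 33 and raises it in 16: this step is one of the 51 with the lower barrier; in SMD acetonitrile lowers this step's barrier.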